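How high is the barrier that holds one piperazine ring of this quinoxaline derivative in its chair? The molecule is `C1CN(c2nc3ccc(/[N:3]=[CH:7]/[N:1]4[CH2:9][CH2:4][N:2]([CH2:8][CH2:5]4)[CH3:6])cc3nc2N2CCN(CC2)C)CCN1C`. A quinoxaline core carries two methylpiperazine rings on its pyrazine half, and on its benzene half an N3 atom joined by a double bond to C7. C7 is bonded to N1 of the labelled ring, whose path around runs N1-C5-C8-N2-C4-C9 and back to N1, with the methyl carbon C6 on N2. No bond forms or breaks: this is a piperazine ring passing out of its chair. The atoms of the chain C8-C5-N1-C9-C4-N2 carry the motion, while the quinoxaline core stays outside it. Behind energies and coordinates stands a neural network potential, OrbMol v2. C6 on N2 is axial in the starting chair, and the path starts from this chair, which need not be the lower one.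

The forecaster began at N1, judging that its lone pair delocalised toward the bond from C7 to N3, which left that nitrogen almost flat and the ring already flattened at that end. Leaving the chair therefore seemed to cost less torsional strain there than around a pyramidal nitrogen, which placed the barrier a little below that of a plain saturated ring. At N2, which stayed pyramidal, the axial methyl C6 was taken to mark the less favourable chair, with contacts against the axial hydrogens on C5 and C9. Part of that strain was expected to ease as the ring twisted and C6 swung outward, which would trim both the barrier and the end energy relative to the start. The usual twist-boat penalty, reduced by both influences, pointed to an uphill step, reached through a half-chair-like passage with eclipsing along C4-C9 or C5-C8. The distant quinoxaline and its other piperazines were treated as spectators.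

Barriers count from the first minimum, as gas-phase electronic energy. The computation gives a 6.5 kcal/mol barrier. The barrier is that of one initial conformer. The forecast of 8.5 kcal/mol for the barrier ended up 2.0 kcal/mol too high. The two minima are a chair and a twist-boat. The angle sum at N1 is about 355° in the chair, 360° at the transition state and about 360° in the twist-boat. The total of the bond angles around N2 moves from about 335° through 336° at the transition state to about 335°. At the saddle point the twist about N1-C7 (zero when flat) comes to about 0°. The potential approximates ωB97M-V with def2-TZVPD. Counted from the start, the final form is 4.3 kcal/mol higher. The guess for end minus start, 3.5 kcal/mol, ended up 0.8 kcal/mol too low. The twist-boat faces a return barrier of 2.2 kcal/mol. The other chair lies beyond this step and was not calculated.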